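The bonds to be made and broken are named by the atom labels in `[CH3:5][OH:3].COc1cccc(C[CH:7]=[O:8])c1>>[CH2:5]=[O:3].COc1cccc(C[CH2:7][OH:8])c1`.

As drawn, from left to right, this step is an uncatalysed transfer of two hydrogens from an alcohol to a carbonyl group.

Read from left to right, the drawing holds four bonds that matter at the start and four that matter at the end. On the left stand two molecules. The first, `[CH3:5][OH:3]`, is methanol: carbon C5 carries three hydrogens, one of them H5, and is joined by a single bond to oxygen O3, which carries H3. The second, `COc1cccc(C[CH:7]=[O:8])c1`, is an aldehyde. Its carbonyl carbon C7 is doubly bonded to oxygen O8 and carries one hydrogen and a methylene group. That methylene group links C7 to a benzene ring, and a methoxy group stands on the ring, meta to the link. On the right stand formaldehyde, `C=O`, and a primary alcohol, `COc1cccc(CCO)c1`, which keeps the same ring, the same methoxy group and the same methylene group.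

Take the hydrogens one at a time. H5 starts on C5 and ends on C7: H5-C5 breaks and H5-C7 forms. H3 starts on O3 and ends on O8: O3-H3 breaks and H3-O8 forms. Two bonds therefore form and two break, all in the same step. The two heavy-atom bonds between carbon and oxygen change in the opposite sense: C5-O3 rises to a double bond, and C7-O8 drops to a single bond.

Now the surroundings of the reacting atoms as drawn. C5 bears only hydrogens besides O3, and its partner atom O3 bears only H3. C7 bears a single carbon neighbour, the methylene group, and through that group the aryl ring stands one atom away from the reacting carbon. The methoxy group stands on that ring, at the far end of the aldehyde from C7 and O8. In the product alcohol, C7 carries two hydrogens, the former H5 among them, and O8 carries the former H3.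

Counted from the complex of the two partners, the energies are electronic, at B3LYP-D3(BJ)/def2-SVP in the gas phase; how far a bond has come is measured by the share made of its change in Wiberg bond order from end to end of the path.

This step's barrier is 33.5 kcal/mol and its reaction energy +9.2 kcal/mol.

At the saddle point H5-C7 measures 1.34 Å (bond order 0.46), H3-O8 measures 1.17 Å (bond order 0.46), H5-C5 measures 1.34 Å (bond order 0.47) and O3-H3 measures 1.21 Å (bond order 0.42).

51%: so far, on the mean, the four forming and breaking bonds have come at the saddle point; over 93 steps of the class, computed alike, the median is 51%, and the middle eight tenths run from 48% to 53%: this step lies inside that span.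

Halved at the median of their reaction energies, +5.8 kcal/mol, these steps show a median of 50% at the saddle points of the less uphill half and of 52% in the other half: in this class the bonds have come less far at the saddle points of the less uphill steps; this step is of the more uphill half.

Beside two other classes computed alike, from the most downhill on, each with its median reaction energy and the median of how far the bonds have come at its saddle points: a 1,3-dipolar cycloaddition of an azomethine ylide to an alkyne, 126 steps: -67.5 kcal/mol, 21%; a Diels-Alder reaction of a 2-pyrone with an alkene, 34 steps: -13.6 kcal/mol, 40%; this step's class, 93 steps: +5.8 kcal/mol, 51%.

Within 3 points of the median of this step's class: there lie eight of ten or more of its steps, and so much a next step of the class has to allow for; less far the less uphill that next step is. At the more reliable ωB97M-V/def2-TZVP the median reaction energy for the Diels-Alder reaction of a 2-pyrone with an alkene would be about -21 kcal/mol in place of -13.6 kcal/mol.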